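`C/[CH:8]=[CH:6]/[CH:3]=[CH:7]/Cl.N#C[C:2]#[CH:5]`

C8-C2 and C7-C5 are the bonds to look for in `C/[CH:8]=[CH:6]/[CH:3]=[CH:7]/Cl.N#C[C:2]#[CH:5]>>C[C@@H:8]1[CH:6]=[CH:3][C@H:7](Cl)[CH:5]=[C:2]1C#N`. The step drawn here, read from left to right, is a Diels-Alder reaction with an alkyne as the dienophile.

On the left stand two molecules. One is a chlorinated pentadiene, an open chain of five carbons whose double bonds, C8-C6 and C3-C7, are joined through the single bond C6-C3; both double bonds are drawn trans. The other is cyanoacetylene, a terminal alkyne whose triple bond is C2-C5. On the right stands one molecule, a cyclohexadiene with a ring of six carbons: C8, C6, C3, C7, C5 and C2.

C8 carries the methyl group, C7 the chlorine atom, C2 the cyano group and C5 a hydrogen. C8-C2 is a new bond, and it joins the methyl-bearing carbon to the cyano-bearing carbon. C7-C5 is the other new bond, and it joins the chlorine-bearing carbon to the hydrogen-bearing end of the alkyne. No pair of atoms bonded on the left comes apart on the right. C8-C6 drops to a single bond. C3-C7 drops to a single bond as well. C6-C3 rises to a double bond. C2-C5 drops to a double bond. The product is drawn with a defined configuration at C8 and at C7.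

Both reaction energies are taken between the separate, relaxed molecules of the two sides, the reactant side's energy being taken off the product side's; the level is B3LYP-D3(BJ)/def2-SVP in the gas phase, for geometries and harmonic frequencies too; the class is one in which two molecules become one. For this step the calculation gives a reaction energy of -65.0 kcal/mol in electronic energy and of -59.7 kcal/mol with zero-point energy: its correction is +5.3 kcal/mol. Joining two molecules into one turns part of their free motion into vibrations; each vibration holds zero-point energy even at absolute zero, and the product side carries more of that energy. Over all 22,029 computed steps in which two molecules become one, whatever their class, none larger than 28 non-hydrogen atoms, the median of the corrections is +4.5 kcal/mol and four in five fall between +3.4 kcal/mol and +5.6 kcal/mol; without a class to go by, the estimate is the electronic reaction energy plus 4.5 kcal/mol, give or take 1.1 kcal/mol. That margin comes from the classes counted, most of them cycloadditions, and holds less often outside them. Counting this class alone, 121 steps give a median correction of +4.5 kcal/mol, four in five between +3.7 kcal/mol and +5.2 kcal/mol; this step lies over that range. The finer rule puts the reaction energy with zero-point energy of a further step of the class at its electronic reaction energy plus 4.5 kcal/mol, margin 0.8 kcal/mol, that range's farthest reach from its median; such a margin covers the correction alone and says nothing of how accurate either reaction energy is. Here the rule by the count of molecules yields -60.5 kcal/mol and the calculation -59.7 kcal/mol: a gap of 0.8 kcal/mol, inside that rule's margin of 1.1 kcal/mol. By the class's rule the estimate is -65.0 kcal/mol plus 4.5 kcal/mol, or -60.5 kcal/mol: a gap of 0.8 kcal/mol to the computed -59.7 kcal/mol, inside that rule's margin of 0.8 kcal/mol; on this step neither rule is the closer; a step beyond the end of the class's range that lies nearer the median can still lie inside the class's margin, which is that range's longer side.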